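`C/[N:7]=[CH:6]/[O:3][c:9]1ccc(F)cn1`

The reacting atoms of the starting material form a chain. A methyl group sits on N7, N7 is double-bonded to C6, a carbon that carries one hydrogen, C6 is single-bonded to O3, and O3 is attached to C9 of a six-membered pyridine ring. C9 is the ring carbon bonded directly to the ring nitrogen, and a fluorine stands on the ring carbon across the ring from C9. The step as drawn is `C/[N:7]=[CH:6]/[O:3][c:9]1ccc(F)cn1>>C[N:7]([CH:6]=[O:3])[c:9]1ccc(F)cn1`. From left to right, the pyridine ring passes from oxygen to nitrogen: C9-N7 forms and C9-O3 breaks. O3-C6 rises to a double bond, and C6-N7 drops to a single bond. C6 keeps its hydrogen, and the methyl group stays on N7. O3 ends as the oxygen of a formyl group, and N7 carries three carbon substituents: the methyl group, the ring and that formyl group.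

As drawn, from left to right, this step is a Chapman rearrangement.

The saddle point and the minima on both sides were optimised at B3LYP-D3(BJ)/def2-SVP in the gas phase, and every other level here is a single point on those structures. Two questions stay open from the drawing alone: how high does the barrier stand, and how far does its number differ from level to level? The same questions apply to the reaction energy. Energies are given in electronic energy at B3LYP-D3(BJ)/def2-SVP in the gas phase, unless something else is named, and a barrier is counted from the reactant at its lowest located minimum. For the optimised structures themselves, the calculation arrives at a barrier of 41.1 kcal/mol in electronic energy above the reactant at its lowest located minimum at B3LYP-D3(BJ)/def2-SVP in the gas phase. For the step as a whole, it has a -23.8 kcal/mol reaction energy in electronic energy between the separate, relaxed molecules of the two sides at B3LYP-D3(BJ)/def2-SVP in the gas phase.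

What does M06-2X/6-311+G(d,p) give on these structures? The single points come to a barrier of 43.5 kcal/mol in electronic energy above the reactant at its lowest located minimum at M06-2X/6-311+G(d,p)//B3LYP-D3(BJ)/def2-SVP in the gas phase. For the two sides of the step, they yield a -22.2 kcal/mol reaction energy in electronic energy between the separate, relaxed molecules of the two sides at M06-2X/6-311+G(d,p)//B3LYP-D3(BJ)/def2-SVP in the gas phase. In electronic energy in the gas phase, the change from B3LYP-D3(BJ)/def2-SVP to M06-2X/6-311+G(d,p)//B3LYP-D3(BJ)/def2-SVP raises the barrier, counted from the reactant at its lowest located minimum, by 2.4 kcal/mol.

The remaining level, M06-2X/def2-TZVP, carries the same functional with another basis set. Its single points yield a barrier of 44.2 kcal/mol in electronic energy above the reactant at its lowest located minimum at M06-2X/def2-TZVP//B3LYP-D3(BJ)/def2-SVP in the gas phase. The two sides of the step stand at a -21.0 kcal/mol reaction energy in electronic energy between the separate, relaxed molecules of the two sides at M06-2X/def2-TZVP//B3LYP-D3(BJ)/def2-SVP in the gas phase. In electronic energy in the gas phase, the change from B3LYP-D3(BJ)/def2-SVP to M06-2X/def2-TZVP//B3LYP-D3(BJ)/def2-SVP raises the barrier, counted from the reactant at its lowest located minimum, by 3.1 kcal/mol.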